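`CC(C)[N+:5](O)([O-:6])[CH3:7]`

Question: for the shift of the methyl carbon C7 from N5 to O6 in `CC(C)[N+:5](O)([O-:6])[CH3:7]`, giving `CC(C)[N:5](O)[O:6][CH3:7]`, how high is the barrier, how long are the two changing bonds at the transition state, and where does the transition state lie between the two sides?

The forecaster could see the two drawn structures, the list of changing bonds and the setting of the calculation. It could see no number. As drawn, the reactant has a formal positive charge on N5 and a formal negative charge on O6, and N5 carries the methyl group, a hydroxyl group and an isopropyl group. In the product both formal charges are gone and the methyl group sits on O6. C7-N5 breaks and C7-O6 forms. The reacting atoms N5, O6 and C7 make a ring of three atoms at the transition state.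

From this the forecaster reasoned that a saturated methyl carbon bridging two neighbouring heteroatoms would have no pi system over which to spread its electron deficiency. It pictured a nearly flat methyl fragment that would sit between N5 and O6 much like a tight ion pair or radical pair. Such an arrangement was expected to cost a great deal of energy. The forecaster mistakenly supposed that a deficiency develops on N5, which in fact loses its formal positive charge and gains a lone pair in this shift; on that premise it thought that lone pairs on the groups at nitrogen would ease the deficiency, and that this help should be slight. For the geometry, the forecaster expected the methyl group to bridge roughly symmetrically, with both partial bonds stretched beyond ordinary single bonds. The forecaster judged that both bonds would be about equally changed with the nitrogen-oxygen bond kept, so it guessed a central transition state.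

The energies are electronic energies at B3LYP-D3/TZVP in the gas phase, each side as the set optimised it: the energies and the saddle point come from the RGD1 data set, which assigned the saddle point to this reaction with a trained classifier and reports no path followed from it at a DFT level. Ours are the bond orders (Wiberg, IAO basis) and the IAO charges, at B3LYP-D3(BJ)/def2-SVP on the set's geometries.

The geometry of the three-atom ring comes first. On the forming side the optimised saddle point has C7-O6 measuring 1.91 Å at the transition state. For this distance, the forecast of 2.00 Å for C7-O6 was 0.09 Å too long, which counts as a hit. The breaking side shows C7-N5 measuring 1.85 Å. The forecast of 2.05 Å for C7-N5 was 0.20 Å too long.

The bond orders belong to the same picture: the saddle point carries a C7-O6 bond order of 0.39 and a C7-N5 bond order of 0.47. Expressed as shares, C7-O6 stands at 36% of its change in bond order, and C7-N5 stands at 50% of its change in bond order. Over both bonds, the two forming and breaking bonds have made 43% of their change in bond order on average. As to the position of the saddle point, the blind forecast that the transition state would be central holds: the transition state is central.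

The energies remain. Between the two sides the calculation finds a reaction energy that comes to -1.6 kcal/mol. The way back has a 68.7 kcal/mol reverse barrier above the product. In the forward direction the methyl shift has a barrier above the reactant that comes to 67.0 kcal/mol. On this height, the blind forecast of 44.0 kcal/mol for the barrier was 23.0 kcal/mol too low.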